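The structures as drawn: `C[S@+]([O-])c1cnc(N(C[CH:9]=[CH2:5])C(=O)c2cccc(S(=O)(=O)Cc3ccc(Cl)cc3)c2)[c:4]c1>>C[S@+]([O-])c1cnc2[c:4](c1)[CH2:5][CH:9]CN2C(=O)c1cccc(S(=O)(=O)Cc2ccc(Cl)cc2)c1`. C4 is a carbon of the pyridine ring, drawn as a radical. Its neighbour on one side bears the amide nitrogen, which carries an aroyl group and the allyl group. On its other side stands a ring carbon with hydrogen, and the next ring carbon bears the sulfoxide group. C5 is the terminal carbon of the allyl group, and C9 is its inner alkene carbon.

Which bonds change? C5-C4 forms, and C5-C9 drops to a single bond. In kind, the step is a closure of a six-membered ring by an aryl radical on an allyl group.

What should the structures promise? The forecaster reasoned that this aryl radical would be very reactive. It expected the pyridine ring and the sulfoxide group to make the radical more electrophilic. The forecaster argued that the strong new bond should make the step strongly exothermic, with an early transition state and a small intrinsic barrier. The forecaster expected the tether to add a penalty, since rotation at the amide nitrogen would be restricted. A barrier above that of an open addition would be the result. The forming bond should stay long at such a transition state, and the forecaster thought the tether might compress it slightly.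

How far apart are the reacting carbons at the transition state? The reactant has a C5-C9 length of 1.32 Å at the reactant end of the path. The computation finds C5-C4 of length 2.34 Å at the saddle and C5-C9 measuring 1.34 Å at the transition state. The forecast of 2.32 Å for C5-C4 lay 0.02 Å too short.

How high is the barrier? Barriers start from the starting minimum, in gas-phase electronic energy. Both energies and geometries were produced by OrbMol v2, which is a neural network potential. The computation gives a barrier that comes to 3.4 kcal/mol. The blind guess of 7.5 kcal/mol for the barrier proved 4.1 kcal/mol too high. The barrier rests on a single starting conformer.

Where does the step finish? The new ring has a C5-C4 length of 1.51 Å at the product end and C5-C9 measuring 1.49 Å at the end of the path. The closure comes with a reaction energy of -40.9 kcal/mol between the minima at either end. The potential was built to copy ωB97M-V with def2-TZVPD.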